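`C[C:5]1=[CH:11][C@H:10]2[C:6](=O)[O:3][C@@H:4]1[C:7](C=O)=[C:1]2C`

Class, keep your eye on C10-C6 and C4-O3 in this reaction: `C[C:5]1=[CH:11][C@H:10]2[C:6](=O)[O:3][C@@H:4]1[C:7](C=O)=[C:1]2C>>C[c:5]1[cH:11][cH:10][c:1](C)[c:7](C=O)[cH:4]1.O=[C:6]=[O:3]`.

The step drawn here, read from left to right, is a retro-Diels-Alder loss of carbon dioxide from the bicyclic adduct of a 2-pyrone and an alkyne.

What happens to those two bonds? Both break, and you make no new link between atoms that were apart. What does the reactant look like? It has a six-membered carbon ring of C5, C11, C10, C1, C7 and C4, with C11-C5 and C1-C7 drawn as its double bonds. C10 and C4 are the bridgeheads, each bearing one hydrogen, and a two-atom bridge spans them: C6, which carries the carbonyl oxygen, is bound to C10, and O3 is bound to C4. C5 and C1 each bear a methyl group, and C7 bears the aldehyde group. What leaves? C6 departs with both its oxygens as carbon dioxide, and O3-C6 rises to a double bond. The six-membered ring is drawn in the product as a benzene ring: C10-C11, C10-C1, C5-C4 and C4-C7 gain double-bond character, while C11-C5 and C1-C7 become bonds of that benzene ring.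

Barriers are told in electronic energy, at B3LYP-D3(BJ)/def2-SVP; every structure stays as optimised in the gas phase; a solvent model changes the energy alone; every barrier is taken from the reactant at its lowest located minimum. This step has a barrier of 16.6 kcal/mol in the gas phase and one of 16.3 kcal/mol in a conductor-like polarizable continuum model of acetonitrile; that makes a shift of -0.3 kcal/mol. Among the steps counted for the class, 367 in all, eight of ten shifts lie from -1.8 kcal/mol to -0.2 kcal/mol, around a median of -1.0 kcal/mol; this step, itself counted, lies within that span. Should a further step of the class come up, the estimate of the barrier in the conductor-like model of acetonitrile is the value in the gas phase less 1.0 kcal/mol; that estimate has a margin of 0.8 kcal/mol (so far does the span reach from its median); what the margin covers is the shift's spread among the counted steps, not a model's error; more than half of the median shift is margin here (0.8 kcal/mol of 1.0 kcal/mol): the direction carries to a further step, the size much less so. This step's barrier by the rule is 16.6 kcal/mol less 1.0 kcal/mol, which is 15.6 kcal/mol; the calculation in the conductor-like model of acetonitrile gives 16.3 kcal/mol; the two lie 0.7 kcal/mol apart, inside the margin; had nothing been taken off, only 0.3 kcal/mol would lie between the two: this step is served better without the rule.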